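`O=[C:3]1[CH:1]=[C:2](c2ccccc2F)[C@H:5]1Cl`

Four bond changes turn the reactant into the product: C3-C5 breaks, C3-C1 rises to a double bond, C2-C5 rises to a double bond, and C1-C2 drops to a single bond. The whole reaction, with labels on the reacting atoms, is `O=[C:3]1[CH:1]=[C:2](c2ccccc2F)[C@H:5]1Cl>>O=[C:3]=[CH:1]/[C:2](c1ccccc1F)=[CH:5]/Cl`. One molecule goes in and one comes out, and the two are isomers: no atom is gained or lost. The reactant, `O=C1C=C(c2ccccc2F)[C@H]1Cl`, is a four-membered carbon ring that holds a ketone and one ring double bond. In its labelled form, `O=[C:3]1[CH:1]=[C:2](c2ccccc2F)[C@H:5]1Cl`, the ring runs from the carbonyl carbon C3 through C1 and C2 to C5, and from C5 back to C3. C3 carries the carbonyl oxygen. C1 carries one hydrogen and no other group. C2 carries the aryl group, a phenyl ring with a fluorine atom on the carbon next to the point of attachment. C5 is the one saturated carbon of the ring and a stereocentre, and it carries one hydrogen and one chlorine atom. The product, `O=C=C/C(=C/Cl)c1ccccc1F`, has no four-membered ring: its labelled form, `O=[C:3]=[CH:1]/[C:2](c1ccccc1F)=[CH:5]/Cl`, is an open chain that runs from the oxygen through C3, C1 and C2 to C5. The oxygen stays on C3, which is now the central atom of a ketene group. C1 keeps its hydrogen and links the ketene group to C2. The aryl group stays on C2, with its ring and its fluorine atom untouched by the bond changes. C5 is the end of the chain and keeps both its hydrogen and its chlorine atom. The stereocentre of the reactant is gone in the product, and in its place stands an alkene drawn with a defined geometry. This reaction's class has a card, which rests on 45 reactions of our own computing; each is, as drawn, an electrocyclic ring opening of a cyclobutenone to a vinylketene, and has a path that joins its two ends; all of them are computed here along the path that forms the new stereogenic double bond in the (Z) form, start from a cyclobutenone with a group at position 4, and have an aryl or hetaryl group as their varied group. The level is ωB97M-V/def2-TZVP//B3LYP-D3(BJ)/def2-SVP in the gas phase, the energies are electronic, and a barrier counts from the minimum at the reactant end of the path. Eight of ten barriers of the card lie between 21.7 kcal/mol and 32.7 kcal/mol; the median is 26.0 kcal/mol. As an estimate for a member left out, the median of the others has a mean absolute error of 3.2 kcal/mol; for 42% of the members it lies within two kcal/mol. Made without this reaction, the estimate is 25.9 kcal/mol. The barrier from the calculation itself is 28.1 kcal/mol. This barrier lies inside the span in which eight of ten of the card's barriers lie. At 2.2 kcal/mol too low, the estimate's miss is smaller than the card's mean error of 3.2 kcal/mol. At the saddle point, C3-C5 measures 2.09 Å to 2.17 Å in eight of ten of the card's reactions, 2.13 Å by the card's estimate and 2.13 Å in the calculation. The saddle point is late, judged by how far the bond changes have come.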